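In `CC(C)Cc1ccc(-[c:9]2[n:3][s:2][c:5](=O)[o:7]2)cc1`, the ring carbon C9 carries a benzene ring with an isobutyl group in the para position, and the ring carbon C5 carries an exocyclic carbonyl oxygen. The step is `CC(C)Cc1ccc(-[c:9]2[n:3][s:2][c:5](=O)[o:7]2)cc1>>CC(C)Cc1ccc([C:9]#[N+:3][S-:2])cc1.O=[C:5]=[O:7]`. As drawn, from left to right, this step is a loss of carbon dioxide from a 1,3,4-oxathiazol-2-one to a nitrile sulfide.

The reactant is a single neutral molecule in which a benzene ring links the isobutyl group to a heterocycle. The heterocycle is a five-membered ring of two carbons, one nitrogen, one sulfur and one oxygen. Going round it, C9 is bonded to N3, N3 to S2, S2 to C5, C5 to O7, and O7 to C9. C9 therefore stands between N3 and O7, while C5 stands between S2 and O7. N3 and S2 carry no substituent outside the ring. The isobutyl group and the benzene ring have no labelled atom except for their attachment to C9, and none of their bonds changes as drawn.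

Two ring bonds break, C9-O7 and S2-C5. These are the two bonds that tie the unit of C5 and O7 to the rest of the ring. The ring opens, and the step has two products. In the carbon dioxide, C5-O7 rises to a double bond, and C5 bears O7 and the former carbonyl oxygen. In the other product, C9-N3 is drawn as a triple bond, the aryl group remains on C9, N3 bears a formal positive charge, and S2 is a terminal atom with a formal negative charge.

The geometries come from B3LYP-D3(BJ)/def2-SVP; the barriers, electronic energies in the gas phase, count from the reactant at its lowest located minimum. 39.9 kcal/mol at M06-2X/def2-TZVP, 41.0 kcal/mol at ωB97M-V/def2-TZVP: this step's barrier moves by +1.1 kcal/mol between the two. In its class, 170 steps computed alike, the same change comes to +1.1 kcal/mol in the median and to between +0.7 kcal/mol and +1.2 kcal/mol in eight of ten: this step lies inside that span. The barrier at M06-2X/def2-TZVP with the class's median added came within 0.4 kcal/mol of the barrier at ωB97M-V/def2-TZVP in eight of ten or more of these steps: allow for as much on a next step of the class. For this step the sum is 41.0 kcal/mol and the barrier at ωB97M-V/def2-TZVP 41.0 kcal/mol: 0.0 kcal/mol apart, within the allowance; taken as it is, the barrier at M06-2X/def2-TZVP misses that at ωB97M-V/def2-TZVP by 1.1 kcal/mol; this step is itself among the 170 steps counted.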